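The step is drawn as `CO/[C:6](=[N:7]\C)[N-:5][N+:9]#[C:4]c1ccc(F)cc1>>CO[c:6]1[n:7](C)[c:4](-c2ccc(F)cc2)[n:9][n:5]1`. On the left stands an open chain of five atoms: C4, N9, N5, C6 and N7. C4 carries a para-fluorophenyl group and is triply bonded to N9, which bears the positive formal charge. N9 is joined to N5, which bears the negative formal charge. C6 carries a methoxy group and is joined to N5 by a single bond and to N7 by a double bond, and N7 carries a methyl group. The new bond is C4-N7, between the two ends of the chain. On the right, the methyl group remains on N7, the methoxy group on C6 and the aryl group on C4, while N5 and N9 carry no substituent. The product holds a five-membered ring. As drawn, from left to right, this step is a ring closure of an N-imidoyl nitrile imine to a 4H-1,2,4-triazole. How high is the saddle point on the way to C4-N7? And what happens to that number as one kind of energy gives way to the next? Unless the sentence names something else, read every energy as electronic energy at ωB97M-V/def2-TZVP on geometries from B3LYP-D3(BJ)/def2-SVP in the gas phase and every barrier as measured from the reactant at its lowest located minimum. On this footing the calculation gives a 4.7 kcal/mol barrier in electronic energy above the reactant at its lowest located minimum at ωB97M-V/def2-TZVP//B3LYP-D3(BJ)/def2-SVP in the gas phase. The zero-point correction leads to a 4.3 kcal/mol barrier in electronic energy with zero-point energy above the reactant at its lowest located minimum at ωB97M-V/def2-TZVP//B3LYP-D3(BJ)/def2-SVP in the gas phase. The thermal terms of enthalpy bring a 3.8 kcal/mol barrier in enthalpy above the reactant at its lowest located minimum at ωB97M-V/def2-TZVP//B3LYP-D3(BJ)/def2-SVP in the gas phase. With the entropy term included, the step has a 5.4 kcal/mol barrier in free energy (harmonic, 1 atm) above the reactant at its lowest located minimum at ωB97M-V/def2-TZVP//B3LYP-D3(BJ)/def2-SVP in the gas phase. Put as a shift, going from electronic energy to free energy (harmonic, 1 atm) at B3LYP-D3(BJ)/def2-SVP in the gas phase moves the barrier, counted from the reactant at its lowest located minimum, by 0.7 kcal/mol: the two values count as about the same. The treatment of low modes after Grimme gives each vibration an entropy between that of a harmonic oscillator and that of a free rotor, closer to the rotor the softer the vibration, while zero-point energy and enthalpy stay harmonic. Under this treatment the saddle point carries a 5.1 kcal/mol barrier in free energy (low modes after Grimme, 1 atm) above the reactant at its lowest located minimum at ωB97M-V/def2-TZVP//B3LYP-D3(BJ)/def2-SVP in the gas phase. The standard state is the remaining choice. The harmonic treatment then yields a 5.4 kcal/mol barrier in free energy (harmonic, 1 M) above the reactant at its lowest located minimum at ωB97M-V/def2-TZVP//B3LYP-D3(BJ)/def2-SVP in the gas phase. The treatment of low modes then yields a 5.1 kcal/mol barrier in free energy (low modes after Grimme, 1 M) above the reactant at its lowest located minimum at ωB97M-V/def2-TZVP//B3LYP-D3(BJ)/def2-SVP in the gas phase. The step has a reaction energy of -58.7 kcal/mol in electronic energy between the minima at the two ends of the path at ωB97M-V/def2-TZVP//B3LYP-D3(BJ)/def2-SVP in the gas phase. It also has a reaction energy of -51.0 kcal/mol in electronic energy between the minima at the two ends of the path at B3LYP-D3(BJ)/def2-SVP in the gas phase.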